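`CC(=O)[C:2]#[N+:3][O-:9].COC[CH:8]=[CH2:4]`

Two bonds have to be made: C2-C8 forms between the two carbon atoms, and O9-C4 forms between the oxide oxygen and the terminal methylene carbon. No bond is broken outright. The reactants are `CC(=O)[C:2]#[N+:3][O-:9]`, in which C2 bears an acetyl group and is drawn with a triple bond to the positively charged N3, which in turn holds the negatively charged O9, and `COC[CH:8]=[CH2:4]`, an alkene whose inner carbon C8 bears a methoxymethyl group and whose end C4 is a plain methylene. In the product `COC[C@H:8]1[C:2](C(C)=O)=[N:3][O:9][CH2:4]1` the atoms C2, N3, O9, C4 and C8 are joined in a cycle. C2-N3 is drawn there as a double bond, and C8-C4 drops to a single bond. The methoxymethyl group on C8 thus ends up next to the carbon that holds the acetyl group, and C8 becomes a stereocentre.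

At the saddle point the reacting atoms form a ring of five atoms. This structure, and the minima on both sides of it, were optimised at B3LYP-D3(BJ)/def2-SVP in the gas phase; each of the other levels enters as a single point on those geometries. How high is the barrier of this step, and how does the number depend on the level at which the energy is evaluated?

An energy needs a convention: barriers are counted from the separated molecules; unless something else is named they are given in electronic energy, in the gas phase, at B3LYP-D3(BJ)/def2-SVP.

The shifts are taken with the small basis set at the start and the large one afterwards. With the basis set kept and the other hybrid put in, going from B3LYP-D3(BJ)/def2-SVP to PBE0-D3(BJ)/def2-SVP//B3LYP-D3(BJ)/def2-SVP, in electronic energy in the gas phase, moves the barrier, counted from the separated molecules, by 0.4 kcal/mol, which counts as about the same. With the triple-zeta basis set, going from B3LYP-D3(BJ)/def2-SVP to PBE0-D3(BJ)/def2-TZVP//B3LYP-D3(BJ)/def2-SVP, in electronic energy in the gas phase, raises the barrier, counted from the separated molecules, by 3.5 kcal/mol. For the range-separated level, going from B3LYP-D3(BJ)/def2-SVP to ωB97X-D/def2-TZVP//B3LYP-D3(BJ)/def2-SVP, in electronic energy in the gas phase, raises the barrier, counted from the separated molecules, by 7.5 kcal/mol.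

The barriers themselves come next, in the same order of levels. For this one saddle point, the barrier in electronic energy above the separated molecules in the gas phase, always with the saddle point and the minima on both sides as optimised at B3LYP-D3(BJ)/def2-SVP, comes to 6.3 kcal/mol at B3LYP-D3(BJ)/def2-SVP, 6.7 kcal/mol at PBE0-D3(BJ)/def2-SVP, 9.9 kcal/mol at PBE0-D3(BJ)/def2-TZVP and 13.8 kcal/mol at ωB97X-D/def2-TZVP.

What does the ring closure give back once both new bonds are in place? At the geometry's own level the calculation finds a reaction energy of -49.8 kcal/mol in electronic energy between the separate, relaxed molecules of the two sides at B3LYP-D3(BJ)/def2-SVP in the gas phase. The single point that keeps the small basis set yields a reaction energy of -56.4 kcal/mol in electronic energy between the separate, relaxed molecules of the two sides at PBE0-D3(BJ)/def2-SVP//B3LYP-D3(BJ)/def2-SVP in the gas phase. With the triple-zeta basis set the result is a reaction energy of -52.9 kcal/mol in electronic energy between the separate, relaxed molecules of the two sides at PBE0-D3(BJ)/def2-TZVP//B3LYP-D3(BJ)/def2-SVP in the gas phase. The last level in the series has a reaction energy of -51.1 kcal/mol in electronic energy between the separate, relaxed molecules of the two sides at ωB97X-D/def2-TZVP//B3LYP-D3(BJ)/def2-SVP in the gas phase.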